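Question: for the reaction `C=[C:10](C)[CH2:2][OH:1].[NH2:11][N:5]=[CH2:6]>>[O:1]=[CH2:2].C=[CH:10]C.[NH+:5](=[CH2:6])[NH-:11]`, what would somebody forecast from the structures alone for the barrier, for the two bonds to H11 and for the position of the transition state, and what does the calculation give for each?

The forecaster thought at once of a fragmentation of the alcohol `C=[C:10](C)[CH2:2][OH:1]` in which `[CH2:6]=[N:5][NH2:11]` hands hydrogens round. Read off the drawn structures, the changes are these. H1-N5 forms and C10-H11 forms. O1-H1 breaks, C2-C10 breaks and N11-H11 breaks. C2-O1 rises to a double bond. The products are `C=O`, `C=CC` and `[CH2:6]=[NH+:5][NH-:11]`, the last drawn with a positive formal charge on N5 and a negative one on N11. The reacting atoms form a ring of seven atoms at the transition state.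

On the barrier, the forecaster reasoned that splitting the alcohol should cost energy and that the charge-separated product should cost a further amount. It reasoned that the barrier would have to exceed both of these costs. The forecaster argued that C10 would have to accept a hydrogen while giving up its carbon substituent, and that this should add a penalty. In the forecaster's view the amino group would be a poor donor of H11. The forecaster judged that attraction between the two reactants would give back only a small amount. From all this it expected a very high barrier.

On the position, the forecaster reasoned that a step costing so much energy should have a transition state that looks like the products. It expected the carbon-carbon cleavage to be advanced and H1 to sit mostly on N5, and it guessed a late transition state.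

On the lengths, the forecaster pictured the handing over of H11 as the motion in progress. It reasoned that C10 would be very basic, so that H11 would not need to be far advanced toward it. The forecaster expected H11 to stand closer to N11 than to C10.

The energies are electronic energies at B3LYP-D3/TZVP in the gas phase, each side as the set optimised it, each molecule on its own: the energies and the saddle point come from the RGD1 data set, which assigned the saddle point to this reaction with a trained classifier and reports no path followed from it at a DFT level. Ours are the bond orders (Wiberg, IAO basis) and the IAO charges, at B3LYP-D3(BJ)/def2-SVP on the set's geometries.

At the hydrogen between nitrogen and carbon, the optimised saddle point has C10-H11 measuring 1.35 Å at the transition state. On this forming bond: the forecast of 1.42 Å for C10-H11 is 0.07 Å longer than the calculated value and counts as a hit. The other side of H11 shows N11-H11 measuring 1.35 Å. The forecast of 1.27 Å for N11-H11 is 0.08 Å shorter than the calculated value and counts as a hit.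

The remaining three changing bonds come next in the same structure, with H1-N5 measuring 1.12 Å, O1-H1 measuring 1.45 Å and C2-C10 measuring 2.03 Å. The bond orders say how much of each change is made: H1-N5 has made 72% of its change in bond order, and O1-H1 has made 71% of its change in bond order. For the bonds at C10 and N11, C2-C10 has made 57% of its change in bond order, N11-H11 has made 53% of its change in bond order, and C10-H11 has made 46% of its change in bond order. H1-N5 is further along than C10-H11 at the transition state. The several forming and breaking bonds have made 60% of their change in bond order on average at the transition state. As to where the saddle point stands between the two sides, the blind forecast that the transition state would be late does not hold: the saddle point is central.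

Now the energies. The computed balance of the step is a reaction energy of 39.2 kcal/mol. For the back reaction the calculation finds a reverse barrier of 18.3 kcal/mol above the separate products. The forward climb comes out as a barrier of 57.5 kcal/mol above the separate reactants. Set against that number, the blind forecast of 80.0 kcal/mol for the barrier lies 22.5 kcal/mol over the calculated value. A second calculation, at the more reliable ωB97M-V/def2-TZVP//B3LYP-D3(BJ)/def2-SVP and with each molecule at its lowest located minimum, gives this step a forward barrier of 68.2 kcal/mol and a reaction energy of +44.8 kcal/mol.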